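The question is which bonds change in the step `CN(C)C(=O)[C:9]1=[CH:6][CH:5]=[CH:1][C@@H:4]1[SiH3:7]>>CN(C)C(=O)[C:9]1=[CH:4][C@@H:1]([SiH3:7])[CH:5]=[CH:6]1` and how high its barrier is. The answer starts from the groups around the reacting atoms. The reactant has a five-membered carbon ring, and C4 is its one saturated ring atom: it carries the silyl group, with silicon Si7, and one hydrogen. On one side C4 is bonded to C9, which carries the dimethylamide group through its carbonyl carbon. On the other side C4 is bonded to C1, which carries one hydrogen. C6 and C5 complete the ring, each with one hydrogen. As drawn, C6-C9 and C1-C5 are the ring double bonds, and C5-C6 and C4-C9 are single bonds, so the ring is a diene with the silyl-bearing carbon between its two ends.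

The product `CN(C)C(=O)[C:9]1=[CH:4][C@@H:1]([SiH3:7])[CH:5]=[CH:6]1` has the same five-membered ring and the dimethylamide group on C9, and its silyl group stands on C1. C4 now carries one hydrogen, and C1 is the saturated ring atom. Reading the two structures side by side, Si7 passes from C4 to its ring neighbour C1. Si7-C1 forms and Si7-C4 breaks, and these are the two bonds drawn as made or lost. The ring double bonds move round the ring in the same step: C4-C9 rises to a double bond, C5-C6 rises to a double bond, C1-C5 drops to a single bond and C6-C9 drops to a single bond.

No structure was relaxed in a solvent: each number there rests on single points at the gas-phase geometries and is set against the gas phase; energies are electronic, at B3LYP-D3(BJ)/def2-SVP, the barrier counted from the minimum at the reactant end of the path; 0.5 kcal/mol or less counts as about the same. For this passage of Si7 from C4 to C1, the calculation finds a barrier of 15.3 kcal/mol in the gas phase. Acetonitrile lowers the barrier by 1.0 kcal/mol in the conductor-like model and lowers it by 0.6 kcal/mol in SMD. In the reactant the silyl-bearing carbon C4 is bonded directly to C9; in the product C1 is bonded to C4 and C5, and C9 is bonded to C4 and C6. Toluene lowers the barrier by 0.5 kcal/mol in the conductor-like model and lowers it by 0.3 kcal/mol in SMD: both count as about the same as in the gas phase. In the conductor-like model the barrier comes out about the same in acetonitrile and in toluene: 0.5 kcal/mol apart. By charge is meant the IAO charge. The labelled atoms are the ring carbons C1, C4, C5, C6 and C9 and the silicon Si7, and the bonds that change at them are Si7-C1, which forms, Si7-C4, which breaks, C4-C9 and C5-C6, which rise to double bonds, and C1-C5 and C6-C9, which drop to single bonds. The labelled atoms bear about as much charge, whatever its sign, at the transition state as at the reactant end of the path. In every 100 steps computed alike whose labelled atoms bear about as much charge, signs aside, at the transition state, acetonitrile in the conductor-like model lowers the barrier in 51, raises it in 16 and leaves it about the same in 33: this step belongs to the 51 with the lower barrier; in SMD acetonitrile lowers this step's barrier.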